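Start with what sits on the reacting atoms as drawn. The small partner `[CH:9]#[N+:6][NH-:7]` has nothing but hydrogen on its two ends, C9 and N7, with N6 between them. In the cyclobutyl member the alkyne `C[C:8]#[C:3]C1CCC1` has a methyl group on C8 and a cyclobutyl ring on C3. In the oxazol-2-yl member the alkyne `C[C:8]#[C:3]c1ncco1` keeps the methyl group on C8 and has the oxazol-2-yl ring on C3, joined through the ring carbon that lies between nitrogen and oxygen. Both reactions run the same way, drawn here for the cyclobutyl member: `[CH:9]#[N+:6][NH-:7].C[C:8]#[C:3]C1CCC1>>C[c:8]1[nH:7][n:6][cH:9][c:3]1C1CCC1`. The two bonds that form are C9-C3 and N7-C8, and they close a ring of five atoms with N6 in it. The one change sits directly on C3, an atom that gains a bond in this step.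

The forecaster reasoned that cyclobutyl would offer the triple bond no conjugation. It thought that the ring's tetrahedral carbon on C3 would get in the way of C9. The forecaster argued that oxazol-2-yl would conjugate with the triple bond and would lower its empty orbital. Both effects should push the same way. The forecaster expected the oxazol-2-yl member to have the lower barrier by a clear gap.

Unless something else is named, barriers are counted from the complex of the two partners and given in electronic energy, in the gas phase, at ωB97M-V/def2-TZVP//B3LYP-D3(BJ)/def2-SVP. The blind forecast that the oxazol-2-yl member would have the lower barrier holds: the barrier in electronic energy above the complex of the two partners at ωB97M-V/def2-TZVP//B3LYP-D3(BJ)/def2-SVP in the gas phase for the oxazol-2-yl member, 14.3 kcal/mol, is lower than that for the cyclobutyl member, 16.0 kcal/mol. On the size of the gap, the blind forecast of 3.0 kcal/mol for the gap by which the oxazol-2-yl member would lie below the other, both barriers taken in electronic energy above the complex of the two partners at ωB97M-V/def2-TZVP//B3LYP-D3(BJ)/def2-SVP in the gas phase, came out 1.3 kcal/mol too large, which counts as a hit. In the calculation, the barrier in electronic energy above the complex of the two partners at ωB97M-V/def2-TZVP//B3LYP-D3(BJ)/def2-SVP in the gas phase of the oxazol-2-yl member lies 1.7 kcal/mol below that of the cyclobutyl member.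

Now the transition states, one bond at a time. The charges are IAO charges and the bond orders are of Wiberg's kind, in the IAO basis, at B3LYP-D3(BJ)/def2-SVP. The bond to ask about is C9-C3, which reaches the changed carbon, and beside it N7-C8. At the transition state of the cyclobutyl member, C9-C3 and N7-C8 are about equally far along. At the transition state of the oxazol-2-yl member, C9-C3 and N7-C8 are about equally far along. For how evenly the two bonds change, the synchronicity at the transition state of the oxazol-2-yl member, 0.93, is larger than that at the transition state of the cyclobutyl member, 0.87. Turning to how far they have come, the mean share of their change in bond order that the two forming bonds have made at the transition state of the cyclobutyl member, 16%, and that at the transition state of the oxazol-2-yl member, 15%, are about the same, and the transition state is early in both members. At the end of the path, the reaction energy in electronic energy between the minima at the two ends of the path at ωB97M-V/def2-TZVP//B3LYP-D3(BJ)/def2-SVP in the gas phase for the oxazol-2-yl member, -106.0 kcal/mol, is lower than that for the cyclobutyl member, -103.1 kcal/mol.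

Charges come next, on the two carbons of the C9-C3 bond: the charge on C3 at the transition state of the cyclobutyl member, -0.09 e, is more positive than that at the transition state of the oxazol-2-yl member, -0.12 e, while the charge on C9 at the transition state of the oxazol-2-yl member, -0.10 e, is more positive than that at the transition state of the cyclobutyl member, -0.14 e. The other alkyne carbon is C8, the one that carries the methyl group in both members. At that atom, the charge on C8 at the transition state of the oxazol-2-yl member, 0.02 e, is more positive than that at the transition state of the cyclobutyl member, -0.03 e. Does the charge on C8 go along with the barrier in this pair?

In this pair the lower barrier in electronic energy above the complex of the two partners at ωB97M-V/def2-TZVP//B3LYP-D3(BJ)/def2-SVP in the gas phase goes with the more positive charge on C8 at the transition state.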